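`CC[CH:1]=[C:3]=O.COC(=O)OC[CH:5]=[O:6]`

The bonds at issue, C1-C5, C3-O6, C1-C3 and C5-O6, are read off the reaction as drawn: `CC[CH:1]=[C:3]=O.COC(=O)OC[CH:5]=[O:6]>>CC[C@@H:1]1[C:3](=O)[O:6][C@@H:5]1COC(=O)OC`. As drawn, from left to right, this step is a [2+2] cycloaddition of a ketene with a carbonyl compound to a beta-lactone.

The ketene is `CC[CH:1]=[C:3]=O`. Its C1 carries one hydrogen and an ethyl group and is double-bonded to C3; C3 carries no hydrogen and has a second double bond, to the oxygen at the end of the chain. That oxygen bears no label and takes on no new partner. The carbonyl compound is `COC(=O)OC[CH:5]=[O:6]`, an aldehyde. Its C5 carries one hydrogen and is double-bonded to O6, and its third substituent is a methylene group, whose oxygen links it to a methyl carbonate group. None of the bonds in that arm change.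

Two bonds form. The new bond C1-C5 links the ethyl-bearing carbon of the ketene to the aldehyde carbon, and the new bond C3-O6 links the central carbon of the ketene to the aldehyde oxygen. C1-C3 drops to a single bond, and C5-O6 drops to a single bond. No bond breaks outright, and neither molecule sheds an atom.

The product, `CC[C@@H:1]1[C:3](=O)[O:6][C@@H:5]1COC(=O)OC`, has a four-membered ring of three carbons and one oxygen. C1 now bears the ethyl group and its hydrogen, C3 keeps its carbonyl oxygen outside the ring, and C5 bears its hydrogen and the carbonate arm. C1 and C5 are drawn as stereocentres, each with a defined configuration.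

Gas phase, electronic energies, barriers from the separated molecules; the geometries come from B3LYP-D3(BJ)/def2-SVP. This step's barrier reads 23.4 kcal/mol at M06-2X/def2-TZVP and 21.9 kcal/mol at ωB97M-V/def2-TZVP, a move by -1.5 kcal/mol. Of its class 357 steps are computed alike: for them that move has a median of -0.9 kcal/mol, and eight of ten lie between -1.3 kcal/mol and 0.0 kcal/mol: this step lies under the lower end of that span. Add the class's median to a barrier at M06-2X/def2-TZVP: in eight of ten or more of these steps the sum lay within 0.9 kcal/mol of the barrier at ωB97M-V/def2-TZVP; on a next step of the class allow for as much. Held against this step: the sum, 22.5 kcal/mol, lies 0.6 kcal/mol from the barrier at ωB97M-V/def2-TZVP, 21.9 kcal/mol: inside the allowance.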